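The forecaster could see the two drawn structures, the list of bonds that change, the level and the medium. No energy, no length and no bond order of the calculation was available to it. The reactant `CC[C:6]1([OH:8])[NH:7][C:1]1(C)N` is a three-membered ring of two carbons and one nitrogen. C1 bears a methyl group and an amino group, while C6 bears an ethyl group and the hydroxyl oxygen O8. The product `[H]/[N:7]=[C:6](/CC)[C:1](C)(N)[OH:8]` is an open chain in which O8 stands on C1. To get from one to the other, C1-N7 breaks, C6-O8 breaks and C1-O8 forms, and the link between C6 and N7 is drawn as a double bond in the product. The four reacting atoms C1, C6, N7 and O8 make up a four-membered ring at the transition state.

The forecaster pictured a bridged arrangement in which O8 would be partly bound to both carbons. It reasoned that the amino group on C1 would support positive character there, so that the ring bond to nitrogen should loosen readily. It thought that C6 would carry little charge, since the lone pair on N7 should close onto it when the oxygen departs. The forecaster judged the walk of a hydroxyl group from one carbon to its neighbour to be costly in itself, and it expected the amino group to take something off that cost. For the geometry it expected the new bond to oxygen to be still long and the old one to be stretched. With the ring bond pictured as partly broken, the forecaster concluded that the transition state should be central.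

The geometry comes before the energy. At the start the calculation gives C1-N7 at 1.49 Å at the reactant end of the path and C6-O8 at 1.40 Å. The saddle point shows C1-O8 at 2.19 Å and C1-N7 at 2.39 Å and C6-O8 at 1.70 Å at the transition state. At the far end the calculation gives C1-O8 at 1.43 Å at the product end of the path.

How far has each bond changed at the saddle point? A convention is needed for that: by bond order is meant the Wiberg bond order in the IAO basis, by charge the IAO charge, at B3LYP-D3(BJ)/def2-SVP. For the ring bond, C1-N7 stands at 86% of its change in bond order at the transition state. For the old bond to oxygen, C6-O8 stands at 49% of its change in bond order, and for the new one, C1-O8 stands at 19% of its change in bond order. The calculation also gives a bond order of 1.44 for C6-N7. As for the sequence, along the path C1-N7 changes before C1-O8, and along the path C6-O8 lags behind C1-N7. Over the whole set, on average the three forming and breaking bonds stand at 51% of their change in bond order at the transition state. The charges at the saddle point come out as 0.27 e on C1 and -0.67 e on O8. On the course of the reaction, the path has a single stage.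

Now the energies, again with a convention: barriers are counted from the minimum at the reactant end of the path; unless something else is named they are given in electronic energy, in the gas phase, at ωB97M-V/def2-TZVP//B3LYP-D3(BJ)/def2-SVP. The calculation gives a barrier of 41.3 kcal/mol in electronic energy above the minimum at the reactant end of the path at ωB97M-V/def2-TZVP//B3LYP-D3(BJ)/def2-SVP in the gas phase. For the step from end to end it gives a reaction energy of -13.5 kcal/mol in electronic energy between the minima at the two ends of the path at ωB97M-V/def2-TZVP//B3LYP-D3(BJ)/def2-SVP in the gas phase.

The verdicts go item by item. On the barrier: the blind forecast of 38.0 kcal/mol for the barrier in electronic energy above the minimum at the reactant end of the path at ωB97M-V/def2-TZVP//B3LYP-D3(BJ)/def2-SVP in the gas phase came out 3.3 kcal/mol too low. On the new bond to oxygen: the blind forecast of 1.95 Å for C1-O8 at the transition state came out 0.24 Å too short. On the old bond to oxygen: the forecast of 1.80 Å for C6-O8 came out 0.10 Å too long, which counts as a hit. On the position of the saddle point: the blind forecast that the transition state would be central holds: the transition state is central.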